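Notes to self, reading `C[C:4]1=[CH:5][C:7](=O)[C@:3]1(C)F>>C/[C:4]([CH:5]=[C:7]=O)=[C:3](\C)F` as drawn: C3 carries a methyl group and a fluorine, C4 next door carries a methyl group, C5 carries one hydrogen, and C7 carries the carbonyl oxygen. The step drawn here, read from left to right, is an electrocyclic ring opening of a cyclobutenone to a vinylketene. On the left, `C[C:4]1=[CH:5][C:7](=O)[C@:3]1(C)F` is a four-membered carbon ring with one ring double bond and a ring carbonyl. On the right, `C/[C:3](F)=[C:4](\C)[CH:5]=[C:7]=O` is an open chain: a fluorine-bearing alkene joined to a ketene unit. C7-C3 breaks, and that is the one bond lost; no pair of atoms gets a new bond. C7-C5 rises to a double bond, which leaves C7 double-bonded to both C5 and its oxygen. C4-C3 rises to a double bond, and C5-C4 drops to a single bond. C3 is a drawn stereocentre on the left and a doubly bonded alkene carbon on the right. A reaction energy is the difference between the reactant and the product, each at its lowest located minimum; the comparison is of electronic energies in the gas phase; the geometries come from B3LYP-D3(BJ)/def2-SVP and stay the same at both levels. The reaction energy of this step is -3.6 kcal/mol at B3LYP-D3(BJ)/def2-SVP, -4.3 kcal/mol at B3LYP-D3(BJ)/def2-TZVP: a shift of -0.7 kcal/mol. For this class (919 counted steps), the shift has its median at -1.8 kcal/mol; -2.9 kcal/mol to -0.7 kcal/mol holds eight of ten; this step, one of those counted, lies at the upper end of that span. Given a further step of the class, the estimate of the reaction energy at B3LYP-D3(BJ)/def2-TZVP is the value at B3LYP-D3(BJ)/def2-SVP less 1.8 kcal/mol, give or take 1.1 kcal/mol, that span's farthest reach from its median; the margin is on the shift between the two levels alone, not on how accurate either level is. Worked on this step, -3.6 kcal/mol less 1.8 kcal/mol makes -5.4 kcal/mol; the calculation at B3LYP-D3(BJ)/def2-TZVP has -4.3 kcal/mol; 1.1 kcal/mol apart, inside the margin.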